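The forecaster thought of a ring closure on seeing `CC(C)/[CH:5]=[S+:7]/[O-:2].c1csc([CH:8]=[CH2:6])c1>>CC(C)[C@H:5]1[S:7][O:2][C@H:8](c2cccs2)[CH2:6]1`. As drawn, from left to right, this step is a 1,3-dipolar cycloaddition of a sulfine (a thiocarbonyl oxide) to an alkene. Partner A is `CC(C)/[CH:5]=[S+:7]/[O-:2]`, which bears O2, C5 and S7, and partner B is `[CH2:6]=[CH:8]c1cccs1`, which bears C6 and C8. Two bonds must form, C5-C6 and O2-C8, and a ring of five atoms closes: C5, S7, O2, C8 and C6. C5 carries the isopropyl group, C8 carries the thienyl ring, and C6 is a terminal methylene.

The forecaster reasoned that C5 should be the nucleophilic end of partner A. It reasoned that O2 should be the electronegative end of the same dipole. The forecaster judged the terminal methylene C6 to be the site most prone to attack. The forecaster assumed that the thienyl ring on C8 should spread the charge building at that carbon. From this pairing one would expect C5-C6 to be partly formed at the transition state. The O2-C8 contact should stay considerably longer. The forecaster judged sulfines to be only moderately reactive dipoles. Partner B was thought to be an ordinary conjugated alkene. The forecaster inferred the height of the barrier from these two judgments. The forecaster concluded that a long O2-C8 contact and a partly formed C5-C6 bond should place the transition state early.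

The carbon end of the new ring comes up for inspection now. The optimised structure has a C5-C6 distance of 2.08 Å at the transition state; the forecast of 2.18 Å for C5-C6 was 0.10 Å too long, which counts as a hit. At the oxygen end stands an O2-C8 distance of 2.48 Å. The forecast of 2.55 Å for O2-C8 was 0.07 Å too long, which counts as a hit. The product minimum has a C5-C6 distance of 1.55 Å at the product end of the path and an O2-C8 distance of 1.44 Å.

For the progress of the bonds, the bond orders are of Wiberg's kind, in the IAO basis, at B3LYP-D3(BJ)/def2-SVP. The two forming bonds reach a bond order of 0.46 for C5-C6 at the transition state and a bond order of 0.20 for O2-C8. Among the bonds already present in the partners, the calculation has a bond order of 1.26 for C5-S7, a bond order of 1.45 for C6-C8 and a bond order of 1.17 for S7-O2. C5-C6 stands at 46% of its change in bond order, and O2-C8 stands at 21% of its change in bond order. On average the two forming bonds stand at 34% of their change in bond order, with a synchronicity of 0.62 at the transition state. Along the path C5-C6 changes before O2-C8. Along the path the bonds change in one stage. The blind forecast that the transition state would be early holds: the transition state is early.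

For the energies, the level is ωB97M-V/def2-TZVP//B3LYP-D3(BJ)/def2-SVP in the gas phase and the energies are given in electronic energy, unless something else is named; a barrier is counted from the complex of the two partners. The path computed for this step runs through the exo saddle point, though the endo one is lower in energy. Partner B offers the HOMO of partner B at -6.0 eV at B3LYP-D3(BJ)/def2-SVP, and partner A offers the LUMO of partner A at -1.9 eV at B3LYP-D3(BJ)/def2-SVP. The gap from the HOMO of partner B to the LUMO of partner A at B3LYP-D3(BJ)/def2-SVP, 4.1 eV, is smaller than the gap from the HOMO of partner A to the LUMO of partner B at B3LYP-D3(BJ)/def2-SVP, 5.4 eV. The cost of reshaping the partners comes next: the electronic distortion energy of partner B at B3LYP-D3(BJ)/def2-SVP in the gas phase, 6.6 kcal/mol, is smaller than that of partner A, 13.3 kcal/mol. The 13.3 kcal/mol of electronic energy to distort partner A, the 6.6 kcal/mol of electronic energy to distort partner B and the electronic interaction energy of -14.8 kcal/mol between them add up to the barrier of 5.1 kcal/mol in electronic energy above the separated molecules at B3LYP-D3(BJ)/def2-SVP in the gas phase. The step as a whole comes with a reaction energy of -27.1 kcal/mol in electronic energy between the minima at the two ends of the path at ωB97M-V/def2-TZVP//B3LYP-D3(BJ)/def2-SVP in the gas phase. The climb to the saddle point comes out as a barrier of 23.7 kcal/mol in electronic energy above the complex of the two partners at ωB97M-V/def2-TZVP//B3LYP-D3(BJ)/def2-SVP in the gas phase. The blind forecast of 16.5 kcal/mol for the barrier in electronic energy above the complex of the two partners at ωB97M-V/def2-TZVP//B3LYP-D3(BJ)/def2-SVP in the gas phase was 7.2 kcal/mol too low.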